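Student: How does `N#CCC1(O)CC1` come apart into `C=C=N` and `O=C1CC1`, and what does that passage look like along its path?

Start with what the drawing shows. In `C1C[C:7]1([OH:8])[CH2:1][C:6]#[N:4]` the carbon C7 belongs to a three-membered ring and carries two further groups: the hydroxyl group, made of O8 and H8, and the methylene carbon C1. C1 in turn carries the cyano group, made of C6 and N4. Count round from H8 through O8, C7, C1 and C6 to N4 and you have six atoms, and these are the ones that form the ring of the transition state. The products tell you what must happen in that ring. N4-H8 forms. O8-H8 breaks. C7-C1 breaks, and that cut divides the molecule into its two fragments. O8-C7 rises to a double bond, and so does C1-C6, while the triple bond C6-N4 drops to a double bond.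

A forecaster who saw only the structures tried to say how this would run. The forecaster reasoned that the nitrogen of a cyano group is a poor base. It should take the hydrogen only once the carbon-carbon bond had stretched and electron density had begun to flow toward nitrogen. The forecaster therefore expected C7-C1 to change before N4-H8. All the same, it expected a single passage through one transition state and no separable stages. The forecaster judged both fragments to be rich in energy beside the starting alcohol, so the transition state should come late. For the height, the forecaster argued that fragmentations of this type are costly even in plain hydrocarbons, and that the weak base and the developing three-membered ketone would add to the cost.

Now follow the path. Two conventions come beforehand: energies are given in electronic energy at B3LYP-D3(BJ)/def2-SVP in the gas phase, unless something else is named, and a barrier is counted from the minimum at the reactant end of the path. Also, the bond orders are of Wiberg's kind, in the IAO basis and the charges are IAO charges.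

Look at the start of the stretch and ask where H8 stands between its two partners, and whether C7 still holds C1. The calculation places it like this: 2% into the stretch of the path in which the bonds change, the electronic energy at B3LYP-D3(BJ)/def2-SVP in the gas phase stands at 11.9 kcal/mol above the minimum at the reactant end of the path; N4-H8 is 1.91 Å long (bond order 0.05), O8-H8 is 0.97 Å long (0.80), C7-C1 is 1.57 Å long (0.93).

Next, keep your eye on the same three bonds and go on to the other side of the summit. According to the calculation, 75% into that stretch the energy stands at 54.5 kcal/mol; N4-H8 is 1.08 Å long (bond order 0.68), O8-H8 is 1.55 Å long (0.17), C7-C1 is 2.31 Å long (0.24).

Where does the summit itself lie? By the calculation, the transition state lies at 69% of the stretch of the path in which the bonds change. On its position: the blind forecast that the transition state would be late holds: judged by how far the bond changes have come, the transition state is late.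

Do the bonds change one after the other? On the sequence: the forecast that C7-C1 would change before N4-H8 along the path stays open: the calculation does not settle it. On the form of the path: the forecast that the path would run in one stage holds: the path has a single stage.

How high is the summit? For the path itself the calculation gives a 55.2 kcal/mol barrier in electronic energy above the minimum at the reactant end of the path at B3LYP-D3(BJ)/def2-SVP in the gas phase. A second treatment on the same geometries gives a 63.7 kcal/mol barrier in electronic energy above the minimum at the reactant end of the path at ωB97M-V/def2-TZVP//B3LYP-D3(BJ)/def2-SVP in the gas phase. On the height: the blind forecast of 48.0 kcal/mol for the barrier in electronic energy above the minimum at the reactant end of the path at B3LYP-D3(BJ)/def2-SVP in the gas phase came out 7.2 kcal/mol too low.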